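`C=CC[N+:1](=[CH2:5])[O-:8].CC(C)O[CH:4]=[CH2:9]`

What does one group on C4 of the alkene do to the barrier of this ring closure, and to the transition state on its way?

The isopropoxy member is drawn as `C=CC[N+:1](=[CH2:5])[O-:8].CC(C)O[CH:4]=[CH2:9]>>C=CC[N:1]1[CH2:5][C@@H:4](OC(C)C)[CH2:9][O:8]1`. Its dipole `C=CC[N+:1](=[CH2:5])[O-:8]` has C5 and O8 as the two ends around N1, and its alkene `[CH2:9]=[CH:4]OC(C)C` carries the isopropoxy group on C4, with C9 as the methylene end. Two bonds form, C5-C4 and O8-C9, and C5-N1 and C4-C9 each drop to a single bond. The product holds a ring of five atoms: N1, C5, C4, C9 and O8. The propyl member keeps the same dipole and takes the alkene `[CH2:9]=[CH:4]CCC`, with a propyl group on C4. In one member C4 bears an oxygen, in the other a carbon. The varied group stands directly on an atom that gains a bond, and one atom away from C9, which gains a bond too.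

How far apart do the two barriers lie? What happens to each new bond at the transition state? Where does each reaction end?

Unless something else is named, an energy here is an electronic energy at ωB97M-V/def2-TZVP on geometries from B3LYP-D3(BJ)/def2-SVP in the gas phase and a barrier is counted from the separated molecules. Each member's transition state is the exo one; the endo paths are not compared here. Going from the propyl member to the isopropoxy member raises the barrier in electronic energy above the separated molecules at ωB97M-V/def2-TZVP//B3LYP-D3(BJ)/def2-SVP in the gas phase by 5.1 kcal/mol, from 13.5 kcal/mol to 18.6 kcal/mol.

The varied group stands on C4, and the bond to look at next is the one that reaches C4. How long is C5-C4 in each member? C5-C4 at the transition state of the propyl member, 2.16 Å, is longer than that bond at the transition state of the isopropoxy member, 2.11 Å. The other new bond closes on C9, the neighbour of C4, with O8 as its partner. O8-C9 at the transition state of the isopropoxy member, 2.07 Å, is shorter than that bond at the transition state of the propyl member, 2.14 Å.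

How far have the two new bonds come, and how evenly? By bond order is meant the Wiberg bond order in the IAO basis, at B3LYP-D3(BJ)/def2-SVP. The two members are about the same in the mean share of their change in bond order that the two forming bonds have made and the synchronicity, all at the transition state.

The ring is closed at the end of the step in each member, and the two end points can be set side by side: the reaction energy in electronic energy between the separate, relaxed molecules of the two sides at ωB97M-V/def2-TZVP//B3LYP-D3(BJ)/def2-SVP in the gas phase for the isopropoxy member, -32.0 kcal/mol, is higher than that for the propyl member, -34.1 kcal/mol. As a second reading of the pair, the barrier in electronic energy above the separated molecules at B3LYP-D3(BJ)/def2-SVP in the gas phase for the propyl member, 8.5 kcal/mol, is lower than that for the isopropoxy member, 12.9 kcal/mol.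

Does the distance O8-C9 at the transition state go along with the barrier in this pair?

In this pair the lower barrier in electronic energy above the separated molecules at ωB97M-V/def2-TZVP//B3LYP-D3(BJ)/def2-SVP in the gas phase goes with the longer O8-C9 distance at the transition state.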